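`C[Si](C)(C)C[B@@H-:6](C)[N+:7](C)=[CH2:3]`

The question: how high is the barrier of this step at the level of its geometry, and by how much does that barrier shift at each other level on the same structures?

The bond to be made is H6-C3 and the bond to be broken is B6-H6, in `C[Si](C)(C)C[B@@H-:6](C)[N+:7](C)=[CH2:3]>>C[Si](C)(C)C[B:6](C)[N:7](C)[CH3:3]`. On the left, B6 carries H6, a methyl group and a trimethylsilylmethyl group, and it is bound to N7. N7 carries a methyl group and is joined by a double bond to C3, a methylene end. N7 bears the formal positive charge and B6 the formal negative charge. On the right, C3 carries the former H6 and has become a methyl group on N7, C3-N7 drops to a single bond, and both formal charges are gone. H6 thus passes from B6 to C3.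

As drawn, from left to right, this step is a hydride shift from boron to carbon in the Lewis adduct of a borane and an imine. The step starts from the Lewis adduct of the borane and the imine, and the B-N bond stays; the saddle point and the path are computed here for that adduct alone, in the gas phase.

The saddle point and the minima on both sides were optimised at B3LYP-D3(BJ)/def2-SVP, and every other level here is a single point on those structures. How high is the barrier at the level of the optimisation, what is the energy of the whole step there, and what do the single points give? The setting, unless another is named: electronic energy, B3LYP-D3(BJ)/def2-SVP, the gas phase, with a barrier measured from the reactant at its lowest located minimum.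

The step has a barrier of 27.9 kcal/mol at B3LYP-D3(BJ)/def2-SVP in the gas phase, in electronic energy, above the reactant at its lowest located minimum. Its two ends are separated by a reaction energy of -37.9 kcal/mol at B3LYP-D3(BJ)/def2-SVP in the gas phase, in electronic energy, between the reactant and the product, each at its lowest located minimum.

The first single-point level changes the basis set alone and gives a barrier of 28.4 kcal/mol at B3LYP-D3(BJ)/def2-TZVP//B3LYP-D3(BJ)/def2-SVP in the gas phase, in electronic energy, above the reactant at its lowest located minimum. Beside it stands a reaction energy of -36.7 kcal/mol at B3LYP-D3(BJ)/def2-TZVP//B3LYP-D3(BJ)/def2-SVP in the gas phase, in electronic energy, between the reactant and the product, each at its lowest located minimum. From B3LYP-D3(BJ)/def2-SVP to B3LYP-D3(BJ)/def2-TZVP//B3LYP-D3(BJ)/def2-SVP the barrier, counted from the reactant at its lowest located minimum, moves by 0.5 kcal/mol: the two values count as about the same; both barriers are in electronic energy in the gas phase.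

A second functional enters next, on two basis sets. Its opening level gives a barrier of 28.2 kcal/mol at M06-2X/6-31G(d)//B3LYP-D3(BJ)/def2-SVP in the gas phase, in electronic energy, above the reactant at its lowest located minimum. The whole step comes to a reaction energy of -37.9 kcal/mol at M06-2X/6-31G(d)//B3LYP-D3(BJ)/def2-SVP in the gas phase, in electronic energy, between the reactant and the product, each at its lowest located minimum. From B3LYP-D3(BJ)/def2-SVP to M06-2X/6-31G(d)//B3LYP-D3(BJ)/def2-SVP the barrier, counted from the reactant at its lowest located minimum, moves by 0.3 kcal/mol: the two values count as about the same; both barriers are in electronic energy in the gas phase. The other basis set gives a barrier of 28.2 kcal/mol at M06-2X/def2-TZVP//B3LYP-D3(BJ)/def2-SVP in the gas phase, in electronic energy, above the reactant at its lowest located minimum. For the whole step there is a reaction energy of -37.9 kcal/mol at M06-2X/def2-TZVP//B3LYP-D3(BJ)/def2-SVP in the gas phase, in electronic energy, between the reactant and the product, each at its lowest located minimum. From B3LYP-D3(BJ)/def2-SVP to M06-2X/def2-TZVP//B3LYP-D3(BJ)/def2-SVP the barrier, counted from the reactant at its lowest located minimum, moves by 0.3 kcal/mol: the two values count as about the same; both barriers are in electronic energy in the gas phase.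

A third functional ends the series, again on two basis sets. With the basis set of the optimisation it gives a barrier of 27.9 kcal/mol at ωB97X-D/def2-SVP//B3LYP-D3(BJ)/def2-SVP in the gas phase, in electronic energy, above the reactant at its lowest located minimum. The two ends of the step are separated by a reaction energy of -40.0 kcal/mol at ωB97X-D/def2-SVP//B3LYP-D3(BJ)/def2-SVP in the gas phase, in electronic energy, between the reactant and the product, each at its lowest located minimum. From B3LYP-D3(BJ)/def2-SVP to ωB97X-D/def2-SVP//B3LYP-D3(BJ)/def2-SVP the barrier, counted from the reactant at its lowest located minimum, moves by 0.0 kcal/mol: the two values count as about the same; both barriers are in electronic energy in the gas phase. The remaining level gives a barrier of 28.0 kcal/mol at ωB97X-D/6-311+G(d,p)//B3LYP-D3(BJ)/def2-SVP in the gas phase, in electronic energy, above the reactant at its lowest located minimum. The whole step comes to a reaction energy of -38.7 kcal/mol at ωB97X-D/6-311+G(d,p)//B3LYP-D3(BJ)/def2-SVP in the gas phase, in electronic energy, between the reactant and the product, each at its lowest located minimum. From B3LYP-D3(BJ)/def2-SVP to ωB97X-D/6-311+G(d,p)//B3LYP-D3(BJ)/def2-SVP the barrier, counted from the reactant at its lowest located minimum, moves by 0.1 kcal/mol: the two values count as about the same; both barriers are in electronic energy in the gas phase.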